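`CC/[CH:8]=[N+:4](/C)[CH2-:5].C/[CH:3]=[CH:7]\OC(F)(F)F`

Both reactions start from the dipole `[CH2-:5]/[N+:4](C)=[CH:8]\CC` and an alkene with a methyl group on C3. In both, C8-C7 and C5-C3 form in the same step, C7-C3 and C8-N4 drop to single bonds, and a five-membered ring closes. Drawn for the trifluoromethoxy member, the reaction is `CC/[CH:8]=[N+:4](/C)[CH2-:5].C/[CH:3]=[CH:7]\OC(F)(F)F>>CC[C@H:8]1[N:4](C)[CH2:5][C@@H:3](C)[C@H:7]1OC(F)(F)F`. The alkene of the trifluoromethyl member is `C/C=C\C(F)(F)F`. In each member the calculation examines an exo transition state, with a ring of five reacting atoms.

One group differs, and it sits on C7: the trifluoromethoxy group is bound there through oxygen, the trifluoromethyl group through carbon. C7 gains a bond to C8, which places the change on a reacting atom itself. What has to be known? Does exchanging that group move the barrier at all? If it does, in which direction, and what else differs at the reacting atoms?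

Before any energy can be weighed, its terms must be plain: energies are given in electronic energy at ωB97M-V/def2-TZVP//B3LYP-D3(BJ)/def2-SVP in the gas phase and a barrier is counted from the separated molecules, unless something else is named. In the calculation, going from the trifluoromethoxy member to the trifluoromethyl member lowers the barrier in electronic energy above the separated molecules at ωB97M-V/def2-TZVP//B3LYP-D3(BJ)/def2-SVP in the gas phase by 3.5 kcal/mol, from 2.4 kcal/mol to -1.1 kcal/mol. One pair of numbers deserves a check: does the order hang on the method? A sceptic repeats the comparison with the method used for the geometries: the barrier in electronic energy above the separated molecules at B3LYP-D3(BJ)/def2-SVP in the gas phase for the trifluoromethoxy member, -1.4 kcal/mol, is higher than that for the trifluoromethyl member, -6.0 kcal/mol. And where does each step end? For the whole step, the reaction energy in electronic energy between the separate, relaxed molecules of the two sides at ωB97M-V/def2-TZVP//B3LYP-D3(BJ)/def2-SVP in the gas phase for the trifluoromethoxy member, -71.4 kcal/mol, is lower than that for the trifluoromethyl member, -69.6 kcal/mol.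

Now the transition states, and their terms as well: the charges are IAO charges and the bond orders are of Wiberg's kind, in the IAO basis, at B3LYP-D3(BJ)/def2-SVP. How far have the new bonds come? On average the two forming bonds stand at 24% of their change in bond order at the transition state of the trifluoromethoxy member, and on average the two forming bonds stand at 19% of their change in bond order at the transition state of the trifluoromethyl member. Where on the path does each transition state stand? The transition state is early in both members. Is either new bond further along in the trifluoromethoxy member? At the transition state of the trifluoromethoxy member, C5-C3 and C8-C7 are about equally far along. How evenly do the bonds change across the pair? The synchronicity at the transition state of the trifluoromethyl member, 0.85, is smaller than that at the transition state of the trifluoromethoxy member, 0.93.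

C7 carries the changed group. What charge sits on it? The charge on C7 at the transition state of the trifluoromethyl member, -0.27 e, is more negative than that at the transition state of the trifluoromethoxy member, -0.04 e. What of C8 and C5, the two ends of the dipole? The two members are about the same in the charge on C8 and the charge on C5, all at the transition state. And C3, the atom that bears the methyl group? The charge on C3 at the transition state of the trifluoromethyl member, -0.12 e, is more positive than that at the transition state of the trifluoromethoxy member, -0.16 e.

Does the charge on C3 go along with the barrier in this pair?

In this pair the lower barrier in electronic energy above the separated molecules at ωB97M-V/def2-TZVP//B3LYP-D3(BJ)/def2-SVP in the gas phase goes with the less negative charge on C3 at the transition state.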